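`C[C:1]1([C:2](=O)C2CCC2)[CH:4]=[CH:5][CH:8]=[CH:3]1`

One bond has to be made and one has to be broken: C2-C4 forms and C2-C1 breaks, in `C[C:1]1([C:2](=O)C2CCC2)[CH:4]=[CH:5][CH:8]=[CH:3]1>>C[C:1]1=[CH:3][CH:8]=[CH:5][C@@H:4]1[C:2](=O)C1CCC1`.

The step drawn here, read from left to right, is a [1,5]-sigmatropic shift of an acyl group around a cyclopentadiene ring.

Start with the reactant. It holds a five-membered carbon ring with two drawn double bonds and one ring atom that bears no hydrogen. That atom is C1, and it carries a methyl group and the acyl group, whose carbonyl carbon is C2. The carbonyl carbon also bears a four-membered ring. Going round the ring from C1, one meets C4, C5, C8 and C3, and then C1 again. C4 is a direct neighbour of C1, so the acyl group moves by one ring bond.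

In the product, C4 bears both its hydrogen and the acyl group, while C1 keeps its methyl group and no longer bears C2. The methyl group and the four-membered ring are drawn alike on both sides, and so is the carbonyl group. The double bonds of the ring move as well. C4-C5 drops to a single bond and C8-C3 drops to a single bond, while C1-C3 rises to a double bond and C5-C8 rises to a double bond.

What is open is where the transition state of this step lies, how far C2-C4 and C2-C1 have changed there, and how high it stands. Two conventions come in here. Unless something else is named, an energy here is an electronic energy at B3LYP-D3(BJ)/def2-SVP in the gas phase and a barrier is counted from the minimum at the reactant end of the path. Bond orders are Wiberg bond orders in the IAO basis. The path runs in one stage.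

Where on the path does the transition state lie? The transition state lies at 52% of the stretch of the path in which the bonds change. The atom to watch there is C2, with its bonds to C4 and C1: at 52% of the stretch of the path in which the bonds change, the electronic energy at B3LYP-D3(BJ)/def2-SVP in the gas phase is 22.1 kcal/mol above the minimum at the reactant end of the path, with C2-C4 at 1.96 Å (bond order 0.39), C2-C1 at 1.97 Å (0.39).

How far have C2-C4 and C2-C1 changed at the transition state, counted by bond order? The two forming and breaking bonds have made 50% of their change in bond order at the transition state, on average: by that measure (under 40% early, over 60% late) it is central; where it lies on the way, in per cent of the stretch, is another measure.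

How high is the transition state? The calculation gives a 22.1 kcal/mol barrier above the minimum at the reactant end of the path, in electronic energy at B3LYP-D3(BJ)/def2-SVP in the gas phase, beside a 25.5 kcal/mol barrier above the minimum at the reactant end of the path, in electronic energy at ωB97M-V/def2-TZVP//B3LYP-D3(BJ)/def2-SVP in the gas phase.

How do C2-C4 and C2-C1 stand further along the path? At 97% of the stretch of the path in which the bonds change, the electronic energy at B3LYP-D3(BJ)/def2-SVP in the gas phase is 3.8 kcal/mol above the minimum at the reactant end of the path, with C2-C4 at 1.57 Å (bond order 0.87), C2-C1 at 2.30 Å (0.06).

At 97% of that stretch the path is not yet at its end: the energy there lies 7.2 kcal/mol above the minimum at the product end of the path. The calculation gives a reaction energy of -3.4 kcal/mol between the minima at the two ends of the path, in electronic energy at B3LYP-D3(BJ)/def2-SVP in the gas phase.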